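Look at `O=C[C@@H:3]1[CH:2]=[CH:7][O:1]1>>O=C/[CH:3]=[CH:2]/[CH:7]=[O:1]`: an aldehyde group sits on C3, the carbon that also carries O1 and C2. Across the oxygen, C7 carries one hydrogen and is double-bonded to C2. The reactant is a four-membered ring of one oxygen and three carbons, and the product carries an aldehyde group at each end of a four-carbon chain. As drawn, from left to right, this step is a four-electron ring opening of a 2H-oxete. Comparing the two drawings, O1-C3 breaks. O1-C7 rises to a double bond, C2-C3 rises to a double bond, and C7-C2 drops to a single bond.

How high is the pass between these two structures? And what happens to that height when a chemist quotes a different kind of energy for the same saddle point? Both questions need a convention. Unless something else is named, an energy here is an electronic energy at ωB97M-V/def2-TZVP on geometries from B3LYP-D3(BJ)/def2-SVP in the gas phase, and a barrier is counted from the reactant at its lowest located minimum.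

On that footing, the step faces a barrier in electronic energy above the reactant at its lowest located minimum at ωB97M-V/def2-TZVP//B3LYP-D3(BJ)/def2-SVP in the gas phase that comes to 31.1 kcal/mol. That bare electronic figure is the starting line for the other kinds of energy. Zero-point energy is the vibrational energy a molecule keeps even in its lowest vibrational state. With this term included, the step shows a barrier in electronic energy with zero-point energy above the reactant at its lowest located minimum at ωB97M-V/def2-TZVP//B3LYP-D3(BJ)/def2-SVP in the gas phase that comes to 29.6 kcal/mol. Enthalpy is the next kind, and the calculation finds a barrier in enthalpy above the reactant at its lowest located minimum at ωB97M-V/def2-TZVP//B3LYP-D3(BJ)/def2-SVP in the gas phase that comes to 29.6 kcal/mol. Free energy comes after that, with a barrier in free energy (harmonic, 1 atm) above the reactant at its lowest located minimum at ωB97M-V/def2-TZVP//B3LYP-D3(BJ)/def2-SVP in the gas phase that comes to 29.3 kcal/mol. The treatment of the low modes is the next thing to vary, and it leads to a barrier in free energy (low modes after Grimme, 1 atm) above the reactant at its lowest located minimum at ωB97M-V/def2-TZVP//B3LYP-D3(BJ)/def2-SVP in the gas phase that comes to 29.4 kcal/mol.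

Now the standard state. With the harmonic treatment, the step shows a barrier in free energy (harmonic, 1 M) above the reactant at its lowest located minimum at ωB97M-V/def2-TZVP//B3LYP-D3(BJ)/def2-SVP in the gas phase that comes to 29.3 kcal/mol. With the low modes treated as before, the saddle point stands at a barrier in free energy (low modes after Grimme, 1 M) above the reactant at its lowest located minimum at ωB97M-V/def2-TZVP//B3LYP-D3(BJ)/def2-SVP in the gas phase that comes to 29.4 kcal/mol.

From where is the barrier counted? Up to here, every count began at the reactant at its lowest located minimum. The minimum at the reactant end of the path is a starting point of its own. Counted from there, the step has a barrier in electronic energy above the minimum at the reactant end of the path at ωB97M-V/def2-TZVP//B3LYP-D3(BJ)/def2-SVP in the gas phase that comes to 31.1 kcal/mol.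

Where does the step lead? The step has a -24.0 kcal/mol reaction energy in electronic energy between the minima at the two ends of the path at ωB97M-V/def2-TZVP//B3LYP-D3(BJ)/def2-SVP in the gas phase. It also shows a -29.4 kcal/mol reaction energy in electronic energy between the minima at the two ends of the path at B3LYP-D3(BJ)/def2-SVP in the gas phase.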